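I start with the ring of five atoms in which the bonds change, and I write the step down: `CS(=O)(=O)[N:6]=[N+:9]=[N-:3].CO[C:4](OC)=[CH2:2]>>CO[C:4]1(OC)[N:3]=[N:9][N:6](S(C)(=O)=O)[CH2:2]1`. The step drawn here, read from left to right, is a 1,3-dipolar cycloaddition of an azide to an alkene. The ring runs N6, N9, N3, C4, C2 and back to N6. I take the azide now. N6 carries the methanesulfonyl group. N9 is the central nitrogen, with the formal plus charge. N3 is the terminal nitrogen, with the formal minus charge. Then the alkene. C2 is the methylene end. C4 carries both methoxy groups.

Two bonds form. N6-C2 joins the sulfonyl-bearing nitrogen to the methylene end. N3-C4 joins the terminal nitrogen to the carbon with the methoxy groups. C2-C4 drops to a single bond. N6-N9 drops to a single bond as well. N9-N3 is drawn double on both sides. The product as drawn is a five-membered ring. Both methoxy groups stay on one ring carbon, and the sulfonyl group stays on a ring nitrogen. Every atom of the two molecules ends up in that one product. That is my map of the atoms, and I commit to it.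

Next I fix my conventions. Unless the sentence names something else, read every energy as electronic energy at B3LYP-D3(BJ)/def2-SVP in the gas phase and every barrier as measured from the complex of the two partners. Charges are IAO charges and bond orders are Wiberg bond orders in the IAO basis.

I fix my eye on N6 and C2, then on N3 and C4. How far apart do they stand in the calculation, and at what energy? Once 2% of the stretch of the path in which the bonds change lies behind, the electronic energy at B3LYP-D3(BJ)/def2-SVP in the gas phase has come to 17.0 kcal/mol above the complex of the two partners; N6-C2 measures 2.48 Å (bond order 0.06), N3-C4 measures 2.60 Å (0.05).

Where does the transition state lie? The transition state lies at 41% of the stretch of the path in which the bonds change. I take that place as my saddle point. How high does it stand? The computed climb is a barrier of 28.6 kcal/mol in electronic energy above the complex of the two partners at B3LYP-D3(BJ)/def2-SVP in the gas phase. Right beside it I place a barrier of 34.6 kcal/mol in electronic energy above the complex of the two partners at ωB97M-V/def2-TZVP//B3LYP-D3(BJ)/def2-SVP in the gas phase.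

Now the character of that saddle point. Is it early or late? Early or late is judged here by the bond orders: on average the two forming bonds have come 37% of their way at the transition state (early under 40%, late over 60%), which makes it early; the place on the way, in per cent of the stretch, is a second measure. The path has a single stage.

I go on along the path, back to N6-C2 and N3-C4. What does the calculation show for them now? Once 51% of the stretch of the path in which the bonds change lies behind, the electronic energy at B3LYP-D3(BJ)/def2-SVP in the gas phase has come to 27.3 kcal/mol above the complex of the two partners; N6-C2 measures 1.98 Å (bond order 0.53), N3-C4 measures 2.10 Å (0.42). The path goes on beyond the point at 51% of that stretch: the energy there is still 44.3 kcal/mol above the minimum at the product end of the path. For the whole step, the calculation gives a reaction energy of -17.0 kcal/mol in electronic energy between the minima at the two ends of the path at B3LYP-D3(BJ)/def2-SVP in the gas phase.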